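Notes on one swapped group. As drawn, `C/[N:6]=[N:9]/[C:8](=O)[NH2:2]` has a methyl group on N6 and `[H]/[N:6]=[N:9]/[C:8](=O)[NH2:2]` has a hydrogen there; everything else is shared. N6 is double-bonded to N9, N9 is bonded to C8, and C8 carries the carbonyl oxygen and the amino nitrogen N2. For the methyl member the whole change is `C/[N:6]=[N:9]/[C:8](=O)[NH2:2]>>C[N:6]([N:9]=[C:8]=O)[NH2:2]`, and for the hydrogen member it is `[H]/[N:6]=[N:9]/[C:8](=O)[NH2:2]>>O=[C:8]=[N:9][NH:6][NH2:2]`. In both, N2-N6 forms and C8-N2 breaks. C8-N9 rises to a double bond and N9-N6 drops to a single bond. The reacting atoms form a ring of four atoms at the transition state. The varied group sits directly on N6, an atom that gains a bond.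

From the structures one would expect the lone pair on N2 to go onto N6 as the acceptor. The forecaster reasoned that a hydrogen would leave N6 electron-poor enough for the amino group to approach. It reasoned that a methyl group would push electron density onto N6 and dull the electrophilic character needed there. The forecaster argued that the same donation would also stabilise the methyl reactant somewhat. The forecaster thought that the tight ring would have less room at N6 with a methyl group on it. The forecaster concluded that the hydrogen member would have the lower barrier and that these costs at N6 would set the gap.

Unless something else is named, an energy here is an electronic energy at ωB97M-V/def2-TZVP on geometries from B3LYP-D3(BJ)/def2-SVP in the gas phase, and a barrier is counted from the minimum at the reactant end of the path. On the order of the two members, the blind forecast that the hydrogen member would have the lower barrier does not hold: the barrier in electronic energy above the minimum at the reactant end of the path at ωB97M-V/def2-TZVP//B3LYP-D3(BJ)/def2-SVP in the gas phase for the hydrogen member, 70.7 kcal/mol, is higher than that for the methyl member, 68.8 kcal/mol. The blind forecast of 3.0 kcal/mol for the gap by which the hydrogen member would lie below the other, both barriers taken in electronic energy above the minimum at the reactant end of the path at ωB97M-V/def2-TZVP//B3LYP-D3(BJ)/def2-SVP in the gas phase, came out 4.9 kcal/mol too large. In the calculation, the barrier in electronic energy above the minimum at the reactant end of the path at ωB97M-V/def2-TZVP//B3LYP-D3(BJ)/def2-SVP in the gas phase of the methyl member lies 1.9 kcal/mol below that of the hydrogen member.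

Now the transition states. The bond to ask about is N2-N6, on the atom that carries the varied group, and then C8-N2. Bond orders are Wiberg bond orders in the IAO basis, at B3LYP-D3(BJ)/def2-SVP. Looking at both bonds in the two optimised structures, the two members are about the same in the N2-N6 distance, the C8-N2 distance, the mean share of their change in bond order that the two forming and breaking bonds have made and the synchronicity, all at the transition state. As for position along the path, the transition state is central in both members. Where the step ends, the reaction energy in electronic energy between the minima at the two ends of the path at ωB97M-V/def2-TZVP//B3LYP-D3(BJ)/def2-SVP in the gas phase for the hydrogen member, 27.4 kcal/mol, is lower than that for the methyl member, 30.4 kcal/mol. For comparison, the calculation also has a barrier for the methyl member of 66.6 kcal/mol in electronic energy above the minimum at the reactant end of the path at B3LYP-D3(BJ)/def2-SVP in the gas phase. Beside it stands a barrier for the hydrogen member of 68.2 kcal/mol in electronic energy above the minimum at the reactant end of the path at B3LYP-D3(BJ)/def2-SVP in the gas phase.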